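`CC(=O)/[CH:4]=[N+:9](/C)[O-:6].C/[CH:7]=[CH:1]/CO`

Two bonds have to be made here, C4-C1 and O6-C7, and the step on the board is `CC(=O)/[CH:4]=[N+:9](/C)[O-:6].C/[CH:7]=[CH:1]/CO>>CC(=O)[C@H:4]1[N:9](C)[O:6][C@H:7](C)[C@H:1]1CO`. As drawn, from left to right, this step is a 1,3-dipolar cycloaddition of a nitrone to an alkene.

Let us read the left side slowly. C4 carries a hydrogen and the acetyl group, and it is doubly bonded to N9. N9 carries a methyl group and the formal positive charge, and it is bonded to O6, which carries the formal negative charge. In the other molecule, C1 and C7 are doubly bonded; C7 carries a methyl group and C1 a hydroxymethyl group. On the right side both formal charges are gone. C4-N9 drops to a single bond, and C1-C7 drops to a single bond. No bond is drawn as breaking. The new ring has five atoms, in the sequence C4, N9, O6, C7, C1.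

The transition state we are tracing is endo, with the methyl group on the alkene as reference: it points to the side of the dipole's middle atom. It is also s-trans: the carbonyl group on C4 has its oxygen on the side of its bond to C4 away from the double bond C4-N9.

Now we want numbers on the board. Energies are given in electronic energy at B3LYP-D3(BJ)/def2-SVP in the gas phase and a barrier is counted from the complex of the two partners, unless something else is named, and the bond orders are of Wiberg's kind, in the IAO basis.

We fix our eyes on the pairs C4 and C1, O6 and C7: once 27% of the stretch of the path in which the bonds change lies behind, the electronic energy at B3LYP-D3(BJ)/def2-SVP in the gas phase has come to 16.1 kcal/mol above the complex of the two partners; C4-C1 measures 2.52 Å (bond order 0.14), O6-C7 measures 2.30 Å (0.15).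

Where does the transition state lie? 49% of the stretch of the path in which the bonds change lies before the transition state.

How high does it stand? We read off a barrier of 20.6 kcal/mol in electronic energy above the complex of the two partners at B3LYP-D3(BJ)/def2-SVP in the gas phase. Beside it we write a barrier of 23.1 kcal/mol in electronic energy above the complex of the two partners at ωB97M-V/def2-TZVP//B3LYP-D3(BJ)/def2-SVP in the gas phase.

How far have the two forming bonds come at that saddle point? The two forming bonds have made 38% of their change in bond order at the transition state, on average: by that measure (under 40% early, over 60% late) it is early; where it lies on the way, in per cent of the stretch, is another measure.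

The path has a single stage.

Back to C4-C1 and O6-C7: once 76% of the stretch of the path in which the bonds change lies behind, the electronic energy at B3LYP-D3(BJ)/def2-SVP in the gas phase has come to 10.2 kcal/mol above the complex of the two partners; C4-C1 measures 1.93 Å (bond order 0.71), O6-C7 measures 1.78 Å (0.69).

The point at 76% of that stretch is not the path's end: its energy stands 28.9 kcal/mol above the minimum at the product end of the path. For the whole step the calculation gives a -18.7 kcal/mol reaction energy in electronic energy between the minima at the two ends of the path at B3LYP-D3(BJ)/def2-SVP in the gas phase.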